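`CC(C)(C)[CH2:1][C:6](=O)[CH:2]=[N+:5]=[N-:3]`

C1-C2 to make, C1-C6 and C2-N5 to break: that is the list I read off `CC(C)(C)[CH2:1][C:6](=O)[CH:2]=[N+:5]=[N-:3]>>CC(C)(C)[CH2:1][CH:2]=[C:6]=O.[N:5]#[N:3]`.

As drawn, from left to right, this step is a Wolff rearrangement.

Reactant side: a diazo ketone. C6 is the ketone carbon and C2 is the diazo carbon bonded to it. C1 is a methylene carrying a tert-butyl group, and in the reactant it is bonded to C6. N5 and N3 are the two nitrogens of the diazo unit. N5 is bonded to C2 and carries the formal plus charge; N3 is the terminal atom and carries the formal minus charge. Along the bonds, the reacting atoms make one chain: C1, C6, C2, N5, N3.

Product side: a ketene and dinitrogen. The chain is cut in two there. The ketene holds C1, C2 and C6 in that sequence, with the oxygen at the C6 end, and dinitrogen holds N5 and N3. C2 carried nitrogen in the reactant and carries C1 in the ketene. C6-C2 rises to a double bond, so C6 ends up with two double bonds, one to C2 and one to oxygen. N5-N3, drawn double in the reactant, is a triple bond in dinitrogen. Both formal charges are gone, and each product is a neutral molecule with no charge separation as drawn.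

Both reaction energies are taken between the separate, relaxed molecules of the two sides, the reactant side's energy being taken off the product side's; in this class one molecule becomes two; a single level serves throughout, B3LYP-D3(BJ)/def2-SVP in the gas phase, for geometries and harmonic frequencies too. This step has an electronic reaction energy of -22.1 kcal/mol; with zero-point energy it stands at -25.1 kcal/mol: a correction of -3.0 kcal/mol. Splitting one molecule into two turns some vibrations into free motion; each vibration holds zero-point energy even at absolute zero, and the product side carries less of that energy. For the 8,144 computed steps of whatever class in which one molecule becomes two, the largest with 24 non-hydrogen atoms, around a median of -3.8 kcal/mol, four in five of the corrections lie from -5.0 kcal/mol to -2.4 kcal/mol; without a class to go by, the estimate is the electronic reaction energy less 3.8 kcal/mol, give or take 1.4 kcal/mol. Among 110 counted steps of this class the median correction is -2.9 kcal/mol; -3.0 kcal/mol to -2.7 kcal/mol holds four in five; this step lies at the lower end of that range. For a further step of the class: take 2.9 kcal/mol off its electronic reaction energy to obtain the one with zero-point energy; margin 0.2 kcal/mol, as far as that range reaches from the median; neither margin says how accurate a reaction energy is at this level: each measures the spread of the correction. This step by the coarser rule: -25.9 kcal/mol, against -25.1 kcal/mol from the calculation, a gap of 0.8 kcal/mol, inside that rule's margin of 1.4 kcal/mol. The class's rule yields -22.1 kcal/mol less 2.9 kcal/mol, that is -25.0 kcal/mol, and leaves 0.1 kcal/mol to the computed -25.1 kcal/mol: inside the class's margin of 0.2 kcal/mol; on this step the class's rule is the closer of the two. On the same geometries the more reliable ωB97M-V/def2-TZVP gives this step an electronic reaction energy of -33.5 kcal/mol.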